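Student: Which bonds change in this step, and what sits at its reacting atoms?

Tutor: Let us read the groups straight off the drawing: `C[S@@:3](=O)[O:8][CH2:6][C:7]#[C:2]c1c(F)c(F)c(F)c(F)c1F>>C[S@@:3](=O)(=[O:8])[C:2](c1c(F)c(F)c(F)c(F)c1F)=[C:7]=[CH2:6]`. The step drawn here, read from left to right, is a [2,3] rearrangement of a propargyl sulfinate to an allenyl sulfone.

The reactant has a sulfur, S3, that bears a methyl group, an oxo oxygen and the single-bonded O8. O8 joins S3 to C6, a methylene carbon, and C6 is bonded to C7. C7 is triple-bonded to C2, the alkyne carbon that carries a pentafluorophenyl ring, with fluorine on each of the five ring carbons other than the one attached to C2.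

One bond forms and one breaks. C2-S3 forms, a new bond between the sulfur and the aryl-bearing carbon, and S3 then has four neighbours: the methyl group, two oxygens and C2. C6-O8 breaks, and O8 stays on S3, where O8-S3 rises to a double bond. C7-C6 rises to a double bond, and the C2-C7 triple bond becomes a double bond, which leaves C7 as the central carbon of an allene, C6 as its methylene end, and C2 as the end that bears both the sulfonyl group and the pentafluorophenyl ring. At the saddle point the reacting atoms C2, S3, O8, C6 and C7 form a ring of five atoms.

The geometries are those optimised in the gas phase, and a solvent model enters by single-point energies on them; barriers are told in electronic energy, at B3LYP-D3(BJ)/def2-SVP; as its zero a barrier has the reactant at its lowest located minimum. For this step a barrier of 35.6 kcal/mol in the gas phase stands beside one of 32.8 kcal/mol in a conductor-like polarizable continuum model of acetonitrile; the shift with the change of medium is -2.8 kcal/mol. Looking at all 79 counted steps of this class, the shift of the barrier has -1.9 kcal/mol as its median and -3.1 kcal/mol to -1.3 kcal/mol as the span of eight in ten; this step, itself counted, lies within that span. For a further step that belongs to this class, take 1.9 kcal/mol off its barrier in the gas phase to estimate the one in the conductor-like model of acetonitrile, plus or minus 1.2 kcal/mol (so far does the span reach from its median); the margin is as wide as the shift scatters in the class and says nothing of a model's accuracy; at 1.2 kcal/mol the margin is over half of the median's 1.9 kcal/mol: the rule says which way the barrier shifts rather than how far. This step's barrier by the rule is 35.6 kcal/mol less 1.9 kcal/mol, which is 33.7 kcal/mol, while the conductor-like model of acetonitrile gives 32.8 kcal/mol; the two lie 0.9 kcal/mol apart, inside the margin; with nothing taken off the gap would be 2.8 kcal/mol. Oxidised sulfur needs a larger basis than def2-SVP. With the geometries unchanged, a better level, ωB97M-V/def2-TZVP, gives this step a gas-phase barrier of 28.0 kcal/mol.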